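`C[C:2]1=[N+:5]=[C-:8][NH:7][CH2:6]1`

Look at what the opening step does to the bonds, and at what it leaves behind: in step 1 C6-N7 breaks. The starting molecule is `CC1=[N+]=[C-]NC1`, with labels `C[C:2]1=[N+:5]=[C-:8][NH:7][CH2:6]1`. You see a ring of five atoms there: C2, N5, C8, N7 and C6. C2 bears a methyl group, N5 is drawn with a positive formal charge, C8 with a negative one, N7 bears a hydrogen, and C6 is a methylene group between N7 and C2.

What is left when a ring has one bond taken out of it? An open chain. The product of the first step is `C=C(C)N=C=N`, with labels `C[C:2]([N:5]=[C:8]=[NH:7])=[CH2:6]`. Read it atom by atom. C6 is now a terminal methylene carbon, drawn with a double bond to C2. C2 keeps its methyl group and is drawn with a single bond to N5. N5, C8 and N7 stand in a row with two cumulated double bonds, and N7 keeps its hydrogen. The formal charges of the reactant are gone from the drawing.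

How do things stand at the saddle point of this step? There the reacting atoms form a ring of five atoms. A word on the measures before you read them: the bond orders are of Wiberg's kind, in the IAO basis and the charges are IAO charges, at B3LYP-D3(BJ)/def2-SVP on the data set's geometries. For the breaking bond the calculation finds C6-N7 at 2.06 Å at the saddle point of step 1 and a bond order of 0.45 for C6-N7. And the four bonds around it? On the nitrogen side stand a bond order of 1.88 for N7-C8 and a bond order of 1.41 for N5-C8. On the carbon side you read a bond order of 1.33 for C2-C6 and a bond order of 1.45 for C2-N5.

Now one remark on the labels, which you need for what comes next. Labels run through the whole chain; which of several like atoms carries a label into the next step is our convention and no finding.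

What does the open chain offer for a second step? Its two ends are the methylene carbon C6 and the imine nitrogen N7, and C8 sits next to N7. The computed entry says: in step 2 C6-C8 forms. Count the atoms that this joins up: C6, C2, N5 and C8. So a ring closes, and the product `[H]/N=C1/CC(C)=N1`, with labels `[H]/[N:7]=[C:8]1\[N:5]=[C:2](C)[CH2:6]1`, holds a ring of four atoms. What else do you read off the drawing? C6 is a ring methylene group, with single bonds to C2 and to C8. C2 is drawn with a double bond to N5 and keeps its methyl group. N5 is drawn with a single bond to C8. N7 stays outside the ring, drawn with a double bond to C8 and bearing its hydrogen.

And the saddle point of the second step? Here the reacting atoms form a ring of four atoms. For the new bond the optimised structure has C6-C8 at 2.03 Å at the saddle point of step 2 and a bond order of 0.46 for C6-C8. Round the rest of that ring you meet a bond order of 1.36 for C2-C6, a bond order of 1.37 for C2-N5 and a bond order of 1.39 for N5-C8.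

That is the chemistry of the two steps. What has changed between the two outer drawings? From the first structure to the last, by the labels: C6-C8 is there at the end and was not at the start; C6-N7 was there at the start and is not at the end.

How high does each saddle point stand? For that you need to know what kind of energy you are reading and whose numbers these are.

A barrier counts from the molecule before its step, optimised on its own; all energies are electronic energies, without zero-point or thermal corrections, at B3LYP-D3/TZVP in the gas phase. The energies are the RGD1 data set's own, at B3LYP-D3/TZVP; the set tied each saddle point to its reaction by a trained classifier and reports no path followed from any of them at a DFT level; bond orders and charges are ours, at B3LYP-D3(BJ)/def2-SVP on its geometries.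

We have joined these steps, which the data set holds as separate entries: one entry's product is the next entry's reactant, and its energies in the two entries agree within 0.05 kcal/mol. The numbers do not say that a molecule would take this road. In kcal/mol, with the starting molecule at zero: step 1 climbs 27.6 to 27.6 and ends at -30.8; step 2 climbs 43.7 to 12.9 and ends at -17.3.

How is a height in such a profile made? Take the second step as your worked case: the product of step 1 lies 30.8 kcal/mol below the starting molecule; step 2's barrier is 43.7 kcal/mol; so its saddle point lies 12.9 kcal/mol above the starting molecule. Where is the top of this road? In the computed profile the highest point of this chain is the saddle point of step 1, 27.6 kcal/mol above the starting molecule. And what of a rise that begins at a later point of the chain? Here the largest rise from a point of this chain to a later saddle point is 43.7 kcal/mol, from the product of step 1 to the saddle point of step 2. Where are you left at the last drawing? By the computed energies, this chain ends 17.3 kcal/mol below the starting molecule. Which step, then, is the one to mark in your notes? On that, step 2 has the largest barrier, 43.7 kcal/mol, which is also the largest rise to any later saddle point: judged by electronic energy, it is the slowest step of this chain. Keep two ideas apart as you write it down: the slowest step of this chain is not its highest point: step 2 has the largest barrier, and the highest point is the saddle point of step 1.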